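Look at the reaction as drawn, and you can read off which groups sit on the reacting atoms: `CC(C)(C)[C:5]#[N+:6][CH-:3][C:4](C)=[O:1]>>CC(C)(C)[c:5]1[o:1][c:4](C)[cH:3][n:6]1`. The step drawn here, read from left to right, is a ring closure of a C-acyl nitrile ylide to an oxazole.

What do you see in the reactant? C5 carries a tert-butyl group and is triply bonded to N6, which bears the formal plus charge. N6 is joined to C3, which bears the formal minus charge and one hydrogen. C3 is joined to C4, the carbonyl carbon of an acetyl group: C4 holds a methyl group and is double-bonded to O1. Where does the new bond go? C5-O1 forms, joining the two ends of the chain. And the bonds in between? C4-O1 drops to a single bond, C3-C4 rises to a double bond, and C5-N6 drops from a triple to a double bond. What do you have in the product? A ring of five atoms, O1, C5, N6, C3 and C4, with no formal charge on any of them.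

The structures are the gas-phase ones throughout, and a solvent model is laid on them in single-point calculations; a barrier is counted from the reactant at its lowest located minimum; every barrier here is an electronic energy at B3LYP-D3(BJ)/def2-SVP. This step's barrier stands at 1.4 kcal/mol in the gas phase and at 2.0 kcal/mol in a conductor-like polarizable continuum model of toluene: the change of medium shifts the barrier by +0.6 kcal/mol. In the class as counted, 38 steps, the shift of the barrier has +0.6 kcal/mol as its median and +0.3 kcal/mol to +0.9 kcal/mol as the span of eight in ten; this step is one of the counted; it lies within that span. As for a further step of this class, the class's rule gives that step's barrier in the conductor-like model of toluene as the one in the gas phase plus 0.6 kcal/mol, plus or minus 0.3 kcal/mol (so far does the span reach from its median); such a margin leaves the continuum model's own error aside. For the step at hand, 1.4 kcal/mol plus 0.6 kcal/mol gives 2.0 kcal/mol, the very value computed in the conductor-like model of toluene, to the tenth; without the 0.6 kcal/mol of the rule the gap is 0.6 kcal/mol.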